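`Fc1cc(F)cc([C:1]#[N+:6][N-:7][C:5]2=[C:3]([CH3:9])CCC2)c1`

The bond to be made, H9-C1, and the bond to be broken, H9-C9, are read from the reaction `Fc1cc(F)cc([C:1]#[N+:6][N-:7][C:5]2=[C:3]([CH3:9])CCC2)c1>>Fc1cc(F)cc(/[CH:1]=[N:6]/[N:7]=[C:5]2/CCC[C:3]2=[CH2:9])c1`. As drawn, from left to right, this step is a [1,6] shift of hydrogen from a methyl group, cis to the dipole on the far carbon of the vinyl group, to the nitrile carbon of an N-vinyl nitrile imine, giving an azine. This shift is one of two rival steps of this nitrile imine, and this calculation does not show it to beat the other, ring closure to a 4H-pyrazole.

The reactant has a five-membered carbon ring with one double bond in it. That double bond joins C5 to C3, and both of its carbons bear a substituent outside the ring. On C3 stands the methyl carbon C9, which holds H9 and two further hydrogens. On C5 stands N7, which carries the formal negative charge and is bonded to N6, which carries the formal positive charge. N6 is triply bonded to C1. C1 bears an aryl ring with two fluorine atoms, each meta to C1, and has no hydrogen. The six atoms C1, N6, N7, C5, C3 and C9 form one unbroken chain, with C1 and C9 at its ends.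

The product is an isomer of the reactant and carries no formal charges. H9 passes from C9 to C1. C1 then holds the aryl ring, the former H9 and N6, and the N6-C1 bond is drawn double where the reactant has it triple. C5-N7 rises to a double bond. C3-C5 drops to a single bond. C9-C3 rises to a double bond, and C9 is now a methylene end with two hydrogens. In the product the ring bears two double bonds pointing out of it, on neighbouring carbons, one to nitrogen at C5 and one to carbon at C3.

Electronic energies in the gas phase are used throughout; a reaction energy is the difference between the reactant and the product, each at its lowest located minimum; both levels are run on one set of geometries, from B3LYP-D3(BJ)/def2-SVP. From B3LYP-D3(BJ)/def2-SVP to ωB97M-V/def2-TZVP this step's reaction energy goes from -21.7 kcal/mol to -29.3 kcal/mol: a shift of -7.6 kcal/mol. Over 99 counted steps of this class, the median shift is -7.2 kcal/mol, with eight of ten between -8.6 kcal/mol and -5.9 kcal/mol; this step, one of those counted, lies inside that span. For a further step in this class, the estimate of the reaction energy at ωB97M-V/def2-TZVP is the value at B3LYP-D3(BJ)/def2-SVP less 7.2 kcal/mol, allowing 1.4 kcal/mol (how far that span reaches from its median); the margin is on the shift between the two levels alone, not on how accurate either level is. On this step: -21.7 kcal/mol less 7.2 kcal/mol gives -28.9 kcal/mol, against -29.3 kcal/mol at ωB97M-V/def2-TZVP; the difference, 0.4 kcal/mol, is inside the margin; without the median shift the two values lie 7.6 kcal/mol apart.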